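Let us put the two structures on the board, `C#[C:8][C:3](C)(C)[N:7]1N[C:4]1=O` on the left and `C#[C:8][C:4](=O)N[N:7]=[C:3](C)C` on the right, and begin where the forecaster began. The forecaster pictured the three-membered ring coming apart in one motion, with the alkynyl group handed over from the quaternary carbon to the carbonyl carbon. The forecaster reasoned that the opening of the ring would run ahead of the migration. It reasoned that a lengthening C4-N7 would leave C3 with cationic character, supported by its two methyl groups, and that this would weaken the hold of C3 on C8. The forecaster thought that the carbonyl carbon would become an eager acceptor for the migrating carbon. The forecaster therefore expected C4-N7 to be well stretched at the transition state, and it expected C3-C8 to be only partly broken. On the height of the barrier, the forecaster argued that prying an alkynyl group off a saturated carbon should cost something, but that the release of the ring and the support from the two methyl groups should keep that cost in check. The forecaster concluded that the transition state would be central, with the breaking bonds partly gone and the new bond not close to its final length.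

Now we read the drawing ourselves. In the reactant N7 carries C3 and sits in a ring of three atoms with the other nitrogen and C4. C3 carries two methyl groups and C8, the inner carbon of the ethynyl group. In the product C8 is bonded to C4, and N7 is doubly bonded to C3. So C3-C8 breaks, C4-N7 breaks, C4-C8 forms, and C3-N7 rises to a double bond. The four reacting atoms C3, N7, C4 and C8 make up a ring of four at the transition state.

What does that ring look like? The calculation gives lengths of 1.80 Å for C3-C8 and 1.56 Å for C4-N7 and 1.69 Å for C4-C8 at the transition state. For the bookkeeping of electrons we need a convention: the charges are IAO charges and the bond orders are of Wiberg's kind, in the IAO basis, at B3LYP-D3(BJ)/def2-SVP on the data set's geometries. On how far each bond has changed: C3-C8 has made 47% of its change in bond order at the transition state, and C4-N7 has made 35% of its change in bond order. For the new bond, C4-C8 has made 61% of its change in bond order. We can set two of them side by side at C4: C4-C8 is further along than C4-N7 at the transition state. Between the two breaking bonds, the bond order of C3-C8 at the transition state, 0.54, is smaller than that of C4-N7, 0.69. So the forecast that ring opening at C4-N7 would run ahead of the migration does not hold. The fourth edge of the ring appears in the calculation as C3-N7 with a bond order of 1.10 at the transition state. Over the whole ring, on average the three forming and breaking bonds stand at 48% of their change in bond order. For the charges, the calculation puts a charge of 0.26 e on C3 and a charge of 0.47 e on C4.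

How high does this saddle point stand? A word on conventions before we write anything down: unless something else is named, an energy here is an electronic energy at B3LYP-D3/TZVP in the gas phase, and a barrier is counted from the reactant as the data set optimised it on its own. The RGD1 data set gives the energies, at B3LYP-D3/TZVP; ours, on the set's geometries, are the bond orders and charges, at B3LYP-D3(BJ)/def2-SVP; the set assigned the saddle point to this reaction with a trained classifier, and it reports no path followed from it at a DFT level. The data set lists this step in the opposite direction: the side told here as the reactant is the one that it lists as the product, and the barrier told here is counted from the data set's own energies of the saddle point and of that side. The calculation gives a barrier of 57.7 kcal/mol in electronic energy at B3LYP-D3/TZVP in the gas phase (above the reactant as the data set optimised it on its own). Between the two sides it gives a -32.8 kcal/mol reaction energy in electronic energy at B3LYP-D3/TZVP in the gas phase (between the molecules of the two sides, each as the data set optimised it on its own). For the way back it gives a 90.6 kcal/mol reverse barrier in electronic energy at B3LYP-D3/TZVP in the gas phase (above the product as the data set optimised it on its own).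

We can now go through the items one by one. On the bond from the quaternary carbon to the alkynyl carbon: the blind forecast of 1.95 Å for C3-C8 at the transition state came out 0.15 Å too long, which counts as a hit. On the ring bond: the forecast of 2.05 Å for C4-N7 came out 0.49 Å too long. On the place of the saddle point between the two sides: the blind forecast that the transition state would be central holds: the saddle point is central. On the barrier: the blind forecast of 33.0 kcal/mol for the barrier in electronic energy at B3LYP-D3/TZVP in the gas phase (above the reactant as the data set optimised it on its own) came out 24.7 kcal/mol too low.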